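Start with what sits on the reacting atoms in `O=[N+]([O-])c1ccc([Se@@:9]([CH2:4][CH3:2])=[O:3])cc1>>[CH2:2]=[CH2:4].O=[N+]([O-])c1ccc([Se:9][OH:3])cc1`. As drawn, from left to right, this step is a selenoxide syn elimination. What does selenium carry on the left of the arrow? You can read three groups on Se9: the oxygen O3 by a double bond, an aryl ring, and an ethyl chain joined through its methylene carbon C4. The aryl ring is a benzene ring with a nitro group para to selenium, and you find that ring unchanged on both sides of the arrow. And what stands next to C4? The methyl carbon C2, and one of its three hydrogens moves: call it H2. The other two hydrogens on C2 and the two on C4 stay on their carbons.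

Which bonds have to change? Compare the two sides, atom by atom. H2 stands on C2 on the left and on O3 on the right, so H2-C2 breaks and H2-O3 forms. C4 is joined to Se9 on the left and has lost selenium on the right: C4-Se9 breaks. C2-C4, drawn single on the left, rises to a double bond.

What do you have on the right, then? Two molecules: ethene, `[CH2:2]=[CH2:4]`, and the selenenic acid `O=[N+]([O-])c1ccc([Se:9][OH:3])cc1`. In the acid, Se9 keeps its aryl ring and now bears a hydroxyl group, O3 with the former H2 on it, by a single bond, and the stereo mark on Se9 is gone.

Counted from the reactant at its lowest located minimum: electronic energies, gas phase, geometries from B3LYP-D3(BJ)/def2-SVP throughout. This step's barrier is 18.0 kcal/mol at B3LYP/def2-SVP and 18.3 kcal/mol at B3LYP-D3(BJ)/def2-SVP: it moves by +0.3 kcal/mol. The 62 steps of its class computed alike show +0.7 kcal/mol in the median for that change, eight of ten between +0.1 kcal/mol and +1.1 kcal/mol: this step lies inside that span. What to allow for on a next step of this class computed alike: 0.6 kcal/mol around the barrier at B3LYP/def2-SVP with the class's median added, as in eight of ten or more of these steps. This step's own sum, 18.7 kcal/mol, misses its barrier at B3LYP-D3(BJ)/def2-SVP by 0.4 kcal/mol: within the allowance; without the median added the miss is 0.3 kcal/mol; this step is one of the 62 steps counted. B3LYP-D3(BJ)/def2-SVP puts this step's barrier too low: on the same geometries ωB97M-V/def2-TZVP gives 26.1 kcal/mol.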